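Notes for later. Start with the drawing: `C[C:8]#[N+:4][N-:3]/[CH:9]=[N:2]/C1OCCO1>>C[c:8]1[n:4][n:3][cH:9][n:2]1C1OCCO1`. C8 carries a methyl group and is triple-bonded to N4, which bears the formal plus charge. N3, next to N4, bears the formal minus charge and is joined to C9. C9 carries one hydrogen and is double-bonded to N2. N2 carries the one substituent left to look at. That substituent is a saturated five-membered ring with two oxygens, both attached to the carbon that links it to the open chain.

So the two ends of the open chain are C8, with its methyl group, and N2, with its ring. C8-N2 is the new bond, and it closes the ring on the right, which holds C8, N4, N3, C9 and N2. Along the way C8-N4 drops from a triple to a double bond, N3-C9 rises to a double bond and C9-N2 drops to a single bond.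

As drawn, from left to right, this step is a ring closure of an N-imidoyl nitrile imine to a 4H-1,2,4-triazole.

Open questions for this step. How high is the saddle point? From where is that height counted? How does the number respond to a change of level on the same structures, and to a change of medium?

Unless something else is named, barriers are counted from the reactant at its lowest located minimum and given in electronic energy, in the gas phase, at ωB97M-V/def2-TZVP//B3LYP-D3(BJ)/def2-SVP.

For the saddle point of this closure, the calculation has a 3.8 kcal/mol barrier in electronic energy above the reactant at its lowest located minimum at ωB97M-V/def2-TZVP//B3LYP-D3(BJ)/def2-SVP in the gas phase.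

Now the starting point of the count. This is one molecule, so there are no separated partners to count from. The minimum at the reactant end of the path is a starting point of its own. Counted that way, the climb comes out as a 3.8 kcal/mol barrier in electronic energy above the minimum at the reactant end of the path at ωB97M-V/def2-TZVP//B3LYP-D3(BJ)/def2-SVP in the gas phase.

Next comes the level of theory, with the structures left untouched. One set of structures, the saddle point and the minima on both sides as optimised at B3LYP-D3(BJ)/def2-SVP, gives a barrier in electronic energy above the reactant at its lowest located minimum in the gas phase of 5.4 kcal/mol at B3LYP-D3(BJ)/def2-SVP, 5.9 kcal/mol at B3LYP/6-31G(d), 6.2 kcal/mol at M06-2X/def2-TZVP, 4.7 kcal/mol at ωB97X-D/6-311+G(d,p) and 3.8 kcal/mol at ωB97M-V/def2-TZVP.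

Each of these can also be set against the level of the geometries, one at a time. Going from B3LYP-D3(BJ)/def2-SVP to B3LYP/6-31G(d)//B3LYP-D3(BJ)/def2-SVP, in electronic energy in the gas phase, moves the barrier, counted from the reactant at its lowest located minimum, by 0.5 kcal/mol: the two values count as about the same. Going from B3LYP-D3(BJ)/def2-SVP to M06-2X/def2-TZVP//B3LYP-D3(BJ)/def2-SVP, in electronic energy in the gas phase, moves the barrier, counted from the reactant at its lowest located minimum, by 0.8 kcal/mol: the two values count as about the same. Going from B3LYP-D3(BJ)/def2-SVP to ωB97X-D/6-311+G(d,p)//B3LYP-D3(BJ)/def2-SVP, in electronic energy in the gas phase, moves the barrier, counted from the reactant at its lowest located minimum, by 0.7 kcal/mol: the two values count as about the same.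

Last on my list is the medium, with two continuum models for each of two solvents. Going from the gas phase to a conductor-like polarizable continuum model of toluene at B3LYP-D3(BJ)/def2-SVP, in electronic energy, moves the barrier, counted from the reactant at its lowest located minimum, by 0.8 kcal/mol: the two values count as about the same. Going from the gas phase to the SMD (solvation model based on density) continuum model of toluene at B3LYP-D3(BJ)/def2-SVP, in electronic energy, moves the barrier, counted from the reactant at its lowest located minimum, by 0.8 kcal/mol: the two values count as about the same. Going from the gas phase to a conductor-like polarizable continuum model of acetonitrile at B3LYP-D3(BJ)/def2-SVP, in electronic energy, raises the barrier, counted from the reactant at its lowest located minimum, by 1.5 kcal/mol. Going from the gas phase to the SMD (solvation model based on density) continuum model of acetonitrile at B3LYP-D3(BJ)/def2-SVP, in electronic energy, raises the barrier, counted from the reactant at its lowest located minimum, by 1.5 kcal/mol.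

And where does the step lead, once the ring is closed?

The closure shows a reaction energy of -51.8 kcal/mol in electronic energy between the minima at the two ends of the path at B3LYP-D3(BJ)/def2-SVP in the gas phase.

The closure shows a reaction energy of -58.5 kcal/mol in electronic energy between the minima at the two ends of the path at ωB97M-V/def2-TZVP//B3LYP-D3(BJ)/def2-SVP in the gas phase.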